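Look at the reactant `[H]/N=[C:9](C)\[N:6]=[C:3](\CN)[NH2:8]` with me. The forecaster thought at once of a ring of four atoms, made of C3, N8, C9 and N6, in which the amino nitrogen would be handed from one carbon to the other. The forecaster judged such a tight four-membered arrangement to be poorly set up in its orbitals, and it reasoned that this should cost energy. The forecaster argued that the lone pair on N8 should help, and that N8 could act as a nucleophile toward C9. The forecaster pictured C9 as an electrophilic amidine carbon, and it thought that the imine nitrogen beside it would take up electron density. The forecaster reasoned that the growing nitrile should ease the loss of N8 from C3. The forecaster assumed that neither substituent would push or pull strongly, so it expected a barrier typical of four-centre nitrogen shifts. The forecaster mistakenly thought that one carbon-nitrogen single bond would simply be traded for another (in fact two such bonds break and only one forms), so it expected a transition state roughly symmetric in its bonding and placed it as central. The forecaster expected the new bond and the breaking N6-C9 bond to stand at similar lengths, and it guessed the breaking one would be slightly the shorter because it thought that bond has partial double-bond character in the reactant.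

What do the drawn structures themselves say? You can read it off the whole step, `[H]/N=[C:9](C)\[N:6]=[C:3](\CN)[NH2:8]>>NC[C:3]#[N:6].[H]/N=[C:9](/C)[NH2:8]`. C9-N8 forms, N6-C9 breaks and C3-N8 breaks. The products are two molecules, the nitrile `N#CCN` and the amidine `[H]/N=C(/C)N`. The reacting atoms form a ring of four atoms at the saddle point.

Now the geometry of that ring. The calculation gives lengths of 1.69 Å for C9-N8 and 2.03 Å for N6-C9 and 1.57 Å for C3-N8 at the transition state. Which of the two bonds at C9 is the stretched one? C9-N8 at the transition state, 1.69 Å, is shorter than N6-C9, 2.03 Å.

How far has each bond changed? A word on terms comes before that: by bond order is meant the Wiberg bond order in the IAO basis, by charge the IAO charge, at B3LYP-D3(BJ)/def2-SVP on the data set's geometries. On the bond that forms: C9-N8 stands at 57% of its change in bond order at the transition state. On the two that break: N6-C9 stands at 68% of its change in bond order, and C3-N8 stands at 37% of its change in bond order. On the average of the three: the three forming and breaking bonds have made 54% of their change in bond order on average. For the growing nitrile bond the calculation gives a bond order of 2.11 for C3-N6.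

How high is the saddle point? You need a convention for that: energies are given in electronic energy at B3LYP-D3/TZVP in the gas phase, unless something else is named, and a barrier is counted from the reactant as the data set optimised it on its own. The saddle point and the energies, at B3LYP-D3/TZVP, come from the RGD1 data set, which assigned the saddle point to this reaction with a trained classifier and reports no path followed from it at a DFT level; ours, on the data set's geometries, are the bond orders and charges, at B3LYP-D3(BJ)/def2-SVP. The calculation gives a barrier of 78.6 kcal/mol in electronic energy at B3LYP-D3/TZVP in the gas phase (above the reactant as the data set optimised it on its own). For the two sides of the step it gives a reaction energy of 17.4 kcal/mol in electronic energy at B3LYP-D3/TZVP in the gas phase (between the molecules of the two sides, each as the data set optimised it on its own). For the way back it gives a reverse barrier in electronic energy at B3LYP-D3/TZVP in the gas phase (above the separate products, each as the data set optimised it on its own) that comes to 61.2 kcal/mol.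

Now you can go through the items one by one. On the look of the transition state: the blind forecast that the transition state would be central holds: this is a central transition state. On the bond that forms: the blind forecast of 1.62 Å for C9-N8 at the transition state came out 0.07 Å too short, which counts as a hit. On the bond from C9 to the nitrile nitrogen: the forecast of 1.58 Å for N6-C9 came out 0.45 Å too short. On the barrier: the blind forecast of 38.0 kcal/mol for the barrier in electronic energy at B3LYP-D3/TZVP in the gas phase (above the reactant as the data set optimised it on its own) came out 40.6 kcal/mol too low.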